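Bonds to break in `COC(=O)[c:4]1[n:2][n:9][n:7](-c2cc(F)cc(F)c2)[n:8]1>>COC(=O)[C:4]#[N+:8][N-:7]c1cc(F)cc(F)c1.[N:2]#[N:9]`: C4-N2 and N7-N9. The step drawn here, read from left to right, is a loss of dinitrogen from a 2-substituted tetrazole to a nitrile imine.

Notes on the left side: it is one molecule, `COC(=O)[c:4]1[n:2][n:9][n:7](-c2cc(F)cc(F)c2)[n:8]1`, a tetrazole, with a single five-membered ring of four nitrogens and one carbon. Reading round the ring from the carbon gives C4, N2, N9, N7, N8, and N8 closes back onto C4. The only ring carbon, C4, carries the methyl ester group, attached through its carbonyl carbon. N7 carries a phenyl ring with a fluorine at each of its two meta positions. The drawing of this molecule has no formal charges.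

The right side has two molecules. One is dinitrogen, `[N:2]#[N:9]`, made of N2 and N9, the two ring atoms that sit between the broken bonds. The other is the nitrile imine `COC(=O)[C:4]#[N+:8][N-:7]c1cc(F)cc(F)c1`, an open chain of C4, N8 and N7, with the ester group at the carbon end and the fluorinated phenyl ring at the nitrogen end. C4 has parted from N2 and N7 has parted from N9. Formal charges appear on this chain: plus on N8, minus on N7.

Nothing on the right joins two atoms that were apart on the left, so the step has no brand-new connection to draw. What is new is the bond type: C4-N8 and N9-N2 are ring bonds on the left, and each is drawn as a triple bond on the right.

The class is one in which one molecule becomes two; energies, geometries and harmonic frequencies alike come from B3LYP-D3(BJ)/def2-SVP, gas phase; both reaction energies are differences between the separate, relaxed molecules of the two sides, product side less reactant side; each species counts as an ideal gas at 1 atm, 298.15 K. This step's reaction energy: 16.6 kcal/mol in electronic energy, 0.5 kcal/mol in free energy; the correction is -16.1 kcal/mol. The entropy term alone comes to -13.1 kcal/mol: two molecules move and turn freely where one did, and what was vibration is now free motion; beside the entropy term stands -3.0 kcal/mol of zero-point energy and thermal enthalpy. Class aside, over 8,144 computed steps in which one molecule becomes two, none larger than 24 non-hydrogen atoms, the middle one of the corrections is -15.1 kcal/mol; four in five stay between -17.1 kcal/mol and -13.3 kcal/mol; a step of an unknown class can go by this: take 15.1 kcal/mol off its electronic reaction energy, give or take 2.0 kcal/mol. The margin is too narrow for some kinds of splitting, though, which take off about 18 kcal/mol. Set apart as this class, 274 counted steps show a median correction of -16.5 kcal/mol, with -17.2 kcal/mol to -15.7 kcal/mol for four in five; the step told here stands inside that range. To estimate the reaction energy in free energy of a further step of this class, take 16.5 kcal/mol off its electronic reaction energy and allow 0.8 kcal/mol, that range's farthest reach from its median; neither margin says how accurate a reaction energy is at this level: each measures the spread of the correction. Worked on this step, the rule by the count of molecules gives 1.5 kcal/mol; computed: 0.5 kcal/mol; 1.0 kcal/mol apart, inside the count's margin of 2.0 kcal/mol. Worked with the class's median, 16.6 kcal/mol less 16.5 kcal/mol comes to 0.1 kcal/mol, 0.4 kcal/mol from the computed 0.5 kcal/mol, inside the class's margin of 0.8 kcal/mol; the nearer estimate is the class's.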